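`N#C[C:5]1=[C:10](C#N)[C@:6]2(c3ccc(F)cc3)[CH:4]=[CH:7][C@H:1]1[CH2:2][CH2:9]2`

Two cyano groups sit on the neighbouring alkene carbons C5 and C10, a para-fluorophenyl group sits on the bridgehead C6 next to C10, and the other bridgehead, C1, next to C5, carries a hydrogen, in the reaction `N#C[C:5]1=[C:10](C#N)[C@:6]2(c3ccc(F)cc3)[CH:4]=[CH:7][C@H:1]1[CH2:2][CH2:9]2>>N#C[c:5]1[c:10](C#N)[c:6](-c2ccc(F)cc2)[cH:4][cH:7][cH:1]1.[CH2:2]=[CH2:9]`. The step drawn here, read from left to right, is a retro-Diels-Alder loss of an alkene from a bicyclooctadiene to an arene. The reactant has two bridgeheads, C1 and C6, joined by three bridges of two carbons each, and any two of these bridges make up a six-membered ring. One bridge is the dicyano alkene unit of C5 and C10, with C10-C5 drawn as a double bond; C5 is attached to C1 and C10 to C6. The second is the alkene unit of C4 and C7, each carbon with one hydrogen and C7-C4 drawn as a double bond; C4 is attached to C6 and C7 to C1. The third is the saturated bridge of the methylene carbons C2 and C9, with C2 attached to C1 and C9 attached to C6. C6 has four bonds to carbon: to C10, C4, C9 and the aryl ring. In the step, this saturated bridge leaves: C6-C9 and C1-C2 break. C2-C9 rises to a double bond, and the two methylene carbons depart as ethene, `C=C`. Among the six carbons that stay, C6-C10, C6-C4, C5-C1 and C1-C7 gain double-bond character, and the drawn double bonds C10-C5 and C7-C4 end as ring bonds of the arene `N#C[c:5]1[cH:1][cH:7][cH:4][c:6](-c2ccc(F)cc2)[c:10]1C#N`, a new benzene ring in which C5 and C10 bear the cyano groups, C6 the para-fluorophenyl group, and C1, C4 and C7 one hydrogen each. Both barriers are electronic energies in the gas phase, counted from the reactant at its lowest located minimum, on geometries from B3LYP-D3(BJ)/def2-SVP. This step's barrier reads 29.1 kcal/mol at B3LYP/def2-SVP and 28.2 kcal/mol at B3LYP-D3(BJ)/def2-SVP, a move by -0.9 kcal/mol. The 78 steps of its class computed alike show -1.0 kcal/mol in the median for that change, eight of ten between -1.5 kcal/mol and -0.8 kcal/mol: this step lies inside that span. In eight of ten or more of these steps the class's median, added to the barrier at B3LYP/def2-SVP, gave the barrier at B3LYP-D3(BJ)/def2-SVP to within 0.5 kcal/mol: on a next step of the class computed alike allow for that much. For this step too the sum came within the allowance: 28.1 kcal/mol, 0.1 kcal/mol from its barrier at B3LYP-D3(BJ)/def2-SVP.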